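`O=[N+]([O-])c1ccc(-c2ccc(-[c:6]3[o:2][c:8](=O)[s:1][n:4]3)o2)cc1`

Look at the five-membered ring and ask what sits on each of its atoms. C6 carries a furan ring, and that furan in turn carries a nitrophenyl group. Within the ring, C6 is bonded to O2 and to N4. O2 is bonded to C8, the carbonyl carbon, C8 is bonded to S1, and S1 is bonded to N4. Here is the step as drawn, and you can follow every atom through it: `O=[N+]([O-])c1ccc(-c2ccc(-[c:6]3[o:2][c:8](=O)[s:1][n:4]3)o2)cc1>>O=[C:8]=[O:2].O=[N+]([O-])c1ccc(-c2ccc([C:6]#[N+:4][S-:1])o2)cc1`

What must change? Two bonds break, C6-O2 and S1-C8. C8 leaves with O2 and its carbonyl oxygen, and C8-O2 rises to a double bond in the carbon dioxide. In the other product, C6-N4 is drawn as a triple bond, with a formal plus on N4 and a formal minus on S1.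

As drawn, from left to right, this step is a loss of carbon dioxide from a 1,3,4-oxathiazol-2-one to a nitrile sulfide.

So what do you want to know? How high is the barrier, what is the energy between the two sides, and how far do those numbers differ from level to level? The saddle point and the minima on both sides were optimised at B3LYP-D3(BJ)/def2-SVP, in the gas phase. Every other level you meet here is a single point on those geometries.

Barriers are counted from the reactant at its lowest located minimum; unless something else is named they are given in electronic energy, in the gas phase, at B3LYP-D3(BJ)/def2-SVP. Begin with the geometry's own level, where the ring has to pass a barrier in electronic energy above the reactant at its lowest located minimum at B3LYP-D3(BJ)/def2-SVP in the gas phase that comes to 35.7 kcal/mol. And between the reactant and the two products? There the calculation arrives at a reaction energy of 13.3 kcal/mol in electronic energy between the separate, relaxed molecules of the two sides at B3LYP-D3(BJ)/def2-SVP in the gas phase.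

Now take the basis sets in turn. What do you get from B3LYP-D3(BJ)/6-31G(d)? For the saddle point, the single points yield a barrier in electronic energy above the reactant at its lowest located minimum at B3LYP-D3(BJ)/6-31G(d)//B3LYP-D3(BJ)/def2-SVP in the gas phase that comes to 36.5 kcal/mol. For the two sides of the reaction, they yield a reaction energy of 14.5 kcal/mol in electronic energy between the separate, relaxed molecules of the two sides at B3LYP-D3(BJ)/6-31G(d)//B3LYP-D3(BJ)/def2-SVP in the gas phase. How large is the shift for the barrier? Set against B3LYP-D3(BJ)/def2-SVP, B3LYP-D3(BJ)/6-31G(d)//B3LYP-D3(BJ)/def2-SVP moves the barrier, counted from the reactant at its lowest located minimum, by 0.8 kcal/mol, which counts as about the same, both in electronic energy in the gas phase.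

One level remains, B3LYP-D3(BJ)/def2-TZVP. What stands at the saddle point there? You find a barrier in electronic energy above the reactant at its lowest located minimum at B3LYP-D3(BJ)/def2-TZVP//B3LYP-D3(BJ)/def2-SVP in the gas phase that comes to 35.6 kcal/mol. The two sides of the reaction are separated by a reaction energy of 11.1 kcal/mol in electronic energy between the separate, relaxed molecules of the two sides at B3LYP-D3(BJ)/def2-TZVP//B3LYP-D3(BJ)/def2-SVP in the gas phase. And the shift for the barrier? Set against B3LYP-D3(BJ)/def2-SVP, B3LYP-D3(BJ)/def2-TZVP//B3LYP-D3(BJ)/def2-SVP moves the barrier, counted from the reactant at its lowest located minimum, by 0.1 kcal/mol, which counts as about the same, both in electronic energy in the gas phase. Outside that comparison, ωB97M-V/def2-TZVP, which benchmarks usually find more accurate, gives this step a barrier of 44.3 kcal/mol and a reaction energy of +22.4 kcal/mol on the same geometries.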